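`[H]/N=[CH:3]/[N+:6](=C)/[C:5](=[C-:1]\[H])[NH2:8]`

Three bonds carry the step as drawn: N8-C3 forms, N8-C5 breaks, and C3-N6 breaks. The starting species is `[H]/N=[CH:3]/[N+:6](=C)/[C:5](=[C-:1]\[H])[NH2:8]`. In it N6 bears the formal positive charge and holds three carbon neighbours: a methylene end, C3 of the imine arm, and C5. C5 in turn carries the amino nitrogen N8 and is doubly bonded to C1, the carbon with the formal negative charge.

What comes out of that? The amino group moves from C5 to C3, and C3 gives up its link to N6. The imine arm departs with N8 as `[H]/N=[CH:3]/[NH2:8]`. What is left keeps the methylene end on N6 and appears as `C=[N:6][C:5]#[CH:1]`, in which C5-C1 is drawn as a triple bond and neither formal charge remains.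

Which atoms have to meet at the saddle point? N8, C3, N6 and C5, so at the transition state the reacting atoms form a ring of four atoms.

How high is the climb, and by how much does the answer depend on the level chosen? A convention is needed here: the level is B3LYP-D3(BJ)/def2-SVP in the gas phase and the energies are given in electronic energy, unless something else is named; a barrier is counted from the minimum at the reactant end of the path. The saddle point and the minima on both sides were optimised there, and every other level is a single point on those geometries.

What happens when the dispersion correction is taken away and everything else is kept? The answer of the calculation is that, in electronic energy in the gas phase, the change from B3LYP-D3(BJ)/def2-SVP to B3LYP/def2-SVP//B3LYP-D3(BJ)/def2-SVP moves the barrier, counted from the minimum at the reactant end of the path, by 0.2 kcal/mol, which counts as about the same.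

What does the second of the other levels do? In electronic energy in the gas phase, the change from B3LYP-D3(BJ)/def2-SVP to M06-2X/def2-TZVP//B3LYP-D3(BJ)/def2-SVP lowers the barrier, counted from the minimum at the reactant end of the path, by 1.3 kcal/mol.

And the third? In electronic energy in the gas phase, the change from B3LYP-D3(BJ)/def2-SVP to ωB97M-V/def2-TZVP//B3LYP-D3(BJ)/def2-SVP lowers the barrier, counted from the minimum at the reactant end of the path, by 2.9 kcal/mol.

Where do the barriers themselves stand, in that order of levels? The geometry's own level yields a 28.1 kcal/mol barrier in electronic energy above the minimum at the reactant end of the path at B3LYP-D3(BJ)/def2-SVP in the gas phase. Next comes a 27.9 kcal/mol barrier in electronic energy above the minimum at the reactant end of the path at B3LYP/def2-SVP//B3LYP-D3(BJ)/def2-SVP in the gas phase. The computed value for the following level is a 26.8 kcal/mol barrier in electronic energy above the minimum at the reactant end of the path at M06-2X/def2-TZVP//B3LYP-D3(BJ)/def2-SVP in the gas phase. The series closes with a 25.2 kcal/mol barrier in electronic energy above the minimum at the reactant end of the path at ωB97M-V/def2-TZVP//B3LYP-D3(BJ)/def2-SVP in the gas phase.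

What of the energy between the two ends of the path? The starting level finds a reaction energy in electronic energy between the minima at the two ends of the path at B3LYP-D3(BJ)/def2-SVP in the gas phase that comes to -38.9 kcal/mol. With the correction removed there is a reaction energy in electronic energy between the minima at the two ends of the path at B3LYP/def2-SVP//B3LYP-D3(BJ)/def2-SVP in the gas phase that comes to -40.7 kcal/mol. The next single points yield a reaction energy in electronic energy between the minima at the two ends of the path at M06-2X/def2-TZVP//B3LYP-D3(BJ)/def2-SVP in the gas phase that comes to -43.4 kcal/mol. The remaining level has a reaction energy in electronic energy between the minima at the two ends of the path at ωB97M-V/def2-TZVP//B3LYP-D3(BJ)/def2-SVP in the gas phase that comes to -42.8 kcal/mol.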